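Start at the reactant end of the path, with the molecule as drawn: `COC(OC)C1CC[C:2](=[O+:7][O-:5])[CH2:3]C1`. The core is a six-membered ring of carbons. One ring carbon carries a side carbon with two methoxy groups on it, and across the ring from that carbon sits C2. C2 is double-bonded to O7, and O7 is joined to O5. O7 is the inner oxygen and has the formal plus charge; O5 is the end oxygen and has the formal minus charge. C3 is the ring methylene next to C2, and one of its hydrogens, H3, is the atom that travels.

The reaction as drawn is `COC(OC)[C@H]1CC/[C:2](=[O+:7]/[O-:5])[CH2:3]C1>>COC(OC)[C@H]1CC[C:2]([O:7][OH:5])=[CH:3]C1`. The step drawn here, read from left to right, is a 1,4-shift of a hydrogen from the syn alkyl group of a carbonyl oxide to its end oxygen.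

Read the two sides against each other. H3 leaves C3 and ends up on O5, so H3-C3 breaks and H3-O5 forms. On the right, C3-C2 rises to a double bond and C2-O7 drops to a single bond. The two oxygens stay joined to each other, the formal charges are gone, and the two methoxy groups are drawn alike on both sides. What I want from the calculation is plain: what this move costs, and where along the way its top lies.

As for the bookkeeping, unless something else is named, barriers are counted from the minimum at the reactant end of the path and given in electronic energy, in the gas phase, at B3LYP-D3(BJ)/def2-SVP. In the same spirit, bond orders are Wiberg bond orders in the IAO basis.

Take the two bonds to H3, namely H3-O5 and H3-C3. The point at 6% of the stretch of the path in which the bonds change has an electronic energy at B3LYP-D3(BJ)/def2-SVP in the gas phase of 5.4 kcal/mol above the minimum at the reactant end of the path, with 1.88 Å for H3-O5 (bond order 0.07), 1.12 Å for H3-C3 (0.84).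

Where on the path does the transition state lie? 36% of the stretch of the path in which the bonds change lies before the transition state.

How high is that top? The calculation gives a barrier of 15.4 kcal/mol at B3LYP-D3(BJ)/def2-SVP in the gas phase, in electronic energy, above the minimum at the reactant end of the path. Next to it stands a barrier of 15.2 kcal/mol at ωB97M-V/def2-TZVP//B3LYP-D3(BJ)/def2-SVP in the gas phase, in electronic energy, above the minimum at the reactant end of the path.

Is that transition state early, central or late? At the transition state the two forming and breaking bonds stand, on average, at 43% of their change in bond order; under 40% counts as early and over 60% as late, so it is central; the per cent of the stretch measures something else, the place on the way. The path has a single stage.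

Back to H3 and its two bonds, H3-O5 and H3-C3. The point at 73% of the stretch of the path in which the bonds change has an electronic energy at B3LYP-D3(BJ)/def2-SVP in the gas phase of 4.0 kcal/mol below the minimum at the reactant end of the path, with 0.99 Å for H3-O5 (bond order 0.76), 1.82 Å for H3-C3 (0.08).

The point at 73% of that stretch is not the path's end: its energy stands 14.3 kcal/mol above the minimum at the product end of the path. The step as drawn comes out with a -18.3 kcal/mol reaction energy at B3LYP-D3(BJ)/def2-SVP in the gas phase, in electronic energy, between the minima at the two ends of the path.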